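`FC(F)[C:7]#[N+:8][S-:1].COC(=O)[C:4]#[C:5]C(F)(F)F`

Note to self: nitrile sulfide plus alkyne, one step.

Start with what hangs on the reacting atoms. In the first partner, C7 carries a difluoromethyl group and is triple-bonded to N8. N8 carries S1, and as drawn N8 has a formal positive charge and S1 a formal negative one. So the reacting end of this molecule is a chain of three atoms, with carbon at one end and sulfur at the other. In the second partner, C4 carries the methyl ester through its carbonyl carbon, C5 carries the trifluoromethyl group, and C4-C5 is the triple bond between them. Neither alkyne carbon has a hydrogen.

The reaction as drawn: `FC(F)[C:7]#[N+:8][S-:1].COC(=O)[C:4]#[C:5]C(F)(F)F>>COC(=O)[c:4]1[c:7](C(F)F)[n:8][s:1][c:5]1C(F)(F)F`.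

Which end of the chain goes to which alkyne carbon? The product says it directly: C7-C4 is a new bond and S1-C5 is a new bond. Both ends of the chain are now tied to the alkyne carbons, so a ring closes, and it has five atoms: S1, N8, C7, C4, C5. Nitrogen and sulfur stay bonded to each other. The product is an isothiazole with no formal charges. Its three ring carbons all bear a group: the difluoromethyl group on C7, the ester on C4 and the trifluoromethyl group on C5. The ester carbon C4 stands beside C7, and C5 stands beside sulfur. Sulfur and nitrogen carry no substituent. Everything here belongs to the same step, so there is one saddle point to ask about. How high is it?

No structure was relaxed in a solvent: each number there rests on single points at the gas-phase geometries and is set against the gas phase; energies are electronic, at B3LYP-D3(BJ)/def2-SVP, the barrier counted from the complex of the two partners; 0.5 kcal/mol or less counts as about the same.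

For this step the calculation gives a barrier of 7.5 kcal/mol in the gas phase.

The ester on C4 and the trifluoromethyl group on C5 stand unchanged in the product.

In acetonitrile the conductor-like model raises the barrier by 0.5 kcal/mol and SMD raises it by 1.0 kcal/mol: the first counts as about the same as in the gas phase.

The difluoromethyl group on C7 also stands unchanged in the product.

In toluene the conductor-like model raises the barrier by 0.2 kcal/mol and SMD raises it by 0.8 kcal/mol: the first counts as about the same as in the gas phase.

Acetonitrile and toluene leave the barrier about where the other does, 0.3 kcal/mol apart, both in the conductor-like model.

Charges are IAO charges.

The labelled atoms are, as drawn, S1, N8, C7, C4 and C5: C7-C4 and S1-C5 are the new bonds, and C7-N8 and C4-C5 are the triple bonds that become ring bonds of the product.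

The labelled atoms bear 0.28 e more charge, whatever its sign, at the transition state than at the reactant end of the path.

Take 100 steps computed alike whose labelled atoms bear over 0.10 e more charge, signs aside, at the transition state: acetonitrile in the conductor-like model lowers the barrier in 64 of them, leaves it about the same in 21 and raises it in 15; this step is among the 21 with about the same barrier; in SMD acetonitrile raises this step's barrier.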